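Which bonds have to change in `C[Si](C)(C)CC[C:8]#[CH:1].C[B:7](Cl)[Cl:9]>>C[Si](C)(C)CC/[C:8](=[CH:1]/[Cl:9])[B:7](C)Cl`? C8-B7 forms, C1-Cl9 forms and B7-Cl9 breaks. On the left, C8 and C1 are the two carbons of a terminal alkyne, and B7 carries a methyl group and two chlorines, one of them Cl9. On the right, C8 holds the boron and the chain that ends in the trimethylsilyl group, while C1 holds Cl9 and its hydrogen. C8-C1 is drawn as a triple bond on the left and as a double bond on the right.

The step drawn here, read from left to right, is a haloboration of an alkyne, boron and the halogen adding to one side over four centres.

What has to be known next? How high does the saddle point between these two ends stand, and is "the barrier" one number at all? A height means nothing until its terms are named. Here they are: energies are given in electronic energy at ωB97M-V/def2-TZVP//B3LYP-D3(BJ)/def2-SVP in the gas phase and a barrier is counted from the separated molecules, unless something else is named. For this step the calculation gives a barrier of 17.4 kcal/mol above the separated molecules, in electronic energy at ωB97M-V/def2-TZVP//B3LYP-D3(BJ)/def2-SVP in the gas phase.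

Is a bare electronic energy enough to go on? Zero-point energy is the energy of vibration that a molecule retains even in its lowest vibrational state. Once it is counted, the step carries a barrier of 18.5 kcal/mol above the separated molecules, in electronic energy with zero-point energy at ωB97M-V/def2-TZVP//B3LYP-D3(BJ)/def2-SVP in the gas phase. The same correction can be read at the level of the geometries: at B3LYP-D3(BJ)/def2-SVP in the gas phase, electronic energy with zero-point energy in place of electronic energy raises the barrier, counted from the separated molecules, by 1.1 kcal/mol.

What does enthalpy do to the number? The step now shows a barrier of 17.9 kcal/mol above the separated molecules, in enthalpy at ωB97M-V/def2-TZVP//B3LYP-D3(BJ)/def2-SVP in the gas phase. The check at the geometry level runs as follows: at B3LYP-D3(BJ)/def2-SVP in the gas phase, enthalpy in place of electronic energy moves the barrier, counted from the separated molecules, by 0.5 kcal/mol: the two values count as about the same.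

Free energy asks for two further choices, and a sceptic wants each of them stated: the treatment of the low modes and the standard state. Take the harmonic treatment at the pressure standard to begin with, where the calculation arrives at a barrier of 32.8 kcal/mol above the separated molecules, in free energy (harmonic, 1 atm) at ωB97M-V/def2-TZVP//B3LYP-D3(BJ)/def2-SVP in the gas phase. In terms of the shift, at B3LYP-D3(BJ)/def2-SVP in the gas phase, free energy (harmonic, 1 atm) in place of electronic energy raises the barrier, counted from the separated molecules, by 15.4 kcal/mol.

Does the treatment of the low modes move this value? Treated after Grimme, they leave the step with a barrier of 33.1 kcal/mol above the separated molecules, in free energy (low modes after Grimme, 1 atm) at ωB97M-V/def2-TZVP//B3LYP-D3(BJ)/def2-SVP in the gas phase. The matching shift is this: at B3LYP-D3(BJ)/def2-SVP in the gas phase, free energy (low modes after Grimme, 1 atm) in place of electronic energy raises the barrier, counted from the separated molecules, by 15.7 kcal/mol.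

And what of the standard state? Harmonic modes at the concentration standard yield a barrier of 30.9 kcal/mol above the separated molecules, in free energy (harmonic, 1 M) at ωB97M-V/def2-TZVP//B3LYP-D3(BJ)/def2-SVP in the gas phase. Low modes after Grimme at that same standard yield a barrier of 31.2 kcal/mol above the separated molecules, in free energy (low modes after Grimme, 1 M) at ωB97M-V/def2-TZVP//B3LYP-D3(BJ)/def2-SVP in the gas phase.

Where, then, does the step lead?

The step has a -6.9 kcal/mol reaction energy between the minima at the two ends of the path, in electronic energy at ωB97M-V/def2-TZVP//B3LYP-D3(BJ)/def2-SVP in the gas phase.

The geometry level gives a -9.0 kcal/mol reaction energy between the minima at the two ends of the path, in electronic energy at B3LYP-D3(BJ)/def2-SVP in the gas phase.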